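How far along its path does the saddle point of this step lie, and where does that place it among the steps of its class?

As drawn in `C[N+:8]([C-:1](c1cccc(F)c1)[CH:7]=[CH2:6])=[CH2:2]>>C[N:8]1[C:1](c2cccc(F)c2)=[CH:7][CH2:6][CH2:2]1`, C1 bears a phenyl group with a fluorine atom meta to the point of attachment, and it is bonded to N8 on one side and to C7 on the other. N8 bears a methyl group, which stays untouched on both sides of the arrow. C2, double-bonded to N8, is a methylene end with two hydrogens and no other substituent. C7 carries one hydrogen and is double-bonded to C6, another methylene end with two hydrogens. The reactant as drawn has two formal charges: plus on N8 and minus on C1. The product as drawn has none. As drawn, from left to right, this step is a 1,5-electrocyclisation of a C-vinyl azomethine ylide.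

The open chain of the reactant runs C2, N8, C1, C7, C6, with a methylene carbon at each end. C2-C6 forms; it is the one new bond of the step, and it joins those two ends, so a ring closes. No bond breaks as drawn. The other three bonds on the list change their order. N8-C2 drops to a single bond. C7-C6 drops to a single bond. C1-C7 rises to a double bond.

The neutral product holds a five-membered ring of one nitrogen and four carbons. Going round it, the ring reads N8, C1, C7, C6, C2 and back to N8. The one double bond of that ring lies between C1 and C7. C1 keeps its fluorinated phenyl group and N8 keeps its methyl group, so these two substituents stand on neighbouring ring atoms. C7 keeps its hydrogen, and C6 and C2 are now two adjacent methylene groups. None of the bonds that change lies inside the phenyl group or the methyl group.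

A bond's progress is the share made of its change in Wiberg bond order from end to end of the path; the energies, electronic, in the gas phase, at B3LYP-D3(BJ)/def2-SVP, count from the minimum at the reactant end of the path. The step has a barrier of 8.2 kcal/mol and a reaction energy of -40.8 kcal/mol. At the saddle point C2-C6 measures 2.45 Å (bond order 0.41). The forming bond has come 31% of its way at the saddle point; the 95 steps of its class computed alike show a median of 31%, eight of ten between 30% and 33%: this step lies at that median. These steps split at their median reaction energy, -40.9 kcal/mol: the more downhill half has its saddle points at a median of 31%, the other half at 32%: within a point of each other: in this class the two halves do not part; this step is of the less downhill half. Over 154 classes computed alike the classes' saddle points lie at a median of 26% in the most downhill third of the classes, by their median reaction energies (-108.0 kcal/mol to -35.0 kcal/mol), of 39% in the middle third and of 51% in the third at the uphill end (-10.0 kcal/mol to +38.3 kcal/mol); this step's class, at -40.9 kcal/mol, stands in the first third; for related steps textbooks know this direction, the more downhill the earlier the saddle point, as the Hammond postulate. In this step's class the bonds have come within 2 points of the class's median in eight of ten or more of the steps: so much to allow for on a next step of the class.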